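A: Start with the groups around the metal, in this step: `[Rh+2:1]<-1<-2<-3<-4(<-[c]5([c-]4([c]3([c]1(C)[c]52C)C)C)C)(<-[n:4]1c(nc(O)c(c1-c1cccc(OC)[cH:3]1)C#N)SCc1ccccc1)[O:6]C(=[O:2])C>>[Rh+2:1]<-1<-2<-3<-4<-5([c:3]6c(-c7c(c(O)nc([n:4]57)SCc5ccccc5)C#N)cccc6OC)(<-[c]5(C)[c]1(C)[c]4([c]2([c-]53C)C)C)<-[O:6]=C([OH:2])C` The source of structures and energies is OrbMol v2 (a neural network potential).
B: The ligands of Rh1 at the start include pentamethylcyclopentadienyl and acetate. A pyrimidine ring also sits on Rh1 through its nitrogen N4, and the acetate holds on through O6, with O2 as its free carbonyl oxygen.
A: How do I read the marks around the metal?
B: An arrow in the drawing shows a ligand atom that lends electrons to the metal, and neighbouring carbons with arrows are held side-on as one unit. Here the carbons of the methylated ring make up that hold.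
A: The reacting carbon sits on the aryl ring hanging from the pyrimidine. C3 stands between the carbon carrying the pyrimidine and the carbon carrying the methoxy group, and it bears H3. The pyrimidine also carries a benzylthio group, a hydroxy group and a cyano group.
B: In the drawing Rh1-C3 and H3-O2 form while C3-H3 breaks. Rh1, N4 and C3 then belong to a new chelate ring, and acetic acid stays on the metal through O6.
A: The step is a metalation of an aromatic carbon by rhodium, with the proton passed to a bound carboxylate. How far has C3 come at the start?
B: At the start C3 touches Rh1, though the drawing shows no bond. Rh1-C3 reads 2.21 Å in the transition state, against 2.54 Å before the step and 2.03 Å after the step.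
A: And what is the path of the hydrogen in transit?
B: C3-H3 runs from 1.09 Å before the step to 1.31 Å in the transition structure. H3-O2 runs from 1.32 Å in the transition structure to 0.98 Å after the step. The angle C3-H3-O2 measures 172° at the saddle point.
A: What do the other contacts on the metal do?
B: Rh1-O6 stands at 2.10 Å in the transition structure, against 2.05 Å before the step and 2.17 Å after the step. At the saddle point Rh1-N4 comes to 2.13 Å; it is 2.15 Å before the step and 2.12 Å after the step. The angle N4-Rh1-C3 runs from 75° at the saddle point to 77° after the step.
A: What angle does the incoming carbon make with O6 at the metal?
B: The angle O6-Rh1-C3 measures 97° at the saddle.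
A: What stands behind the energies?
B: OrbMol v2 approximates ωB97M-V/def2-TZVPD; a small network trained at this level on like steps corrected its electronic energies. The system is a singly charged cation, taken without a counterion. The electronic energies include no zero-point energy, while a hydrogen moves in this step.
A: How large is the barrier?
B: Barriers start from the starting form, in gas-phase electronic energy. The step crosses an activation barrier of 6.1 kcal/mol. The barrier is that of a single initial conformer. Opening the carboxylate chelate comes before this step and is not in the barrier.
A: And where does the step end?
B: Counted from the start, the final form is 8.7 kcal/mol lower. That leaves 14.8 kcal/mol for the reverse step.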